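`CC[O:6][C@@:4]1(COC(C)(C)C)[N:5]=[N:3]1`

Which groups sit on the reacting atoms? C4 carries an ethoxy group, attached through O6, and a tert-butoxymethyl group, attached through its methylene carbon; N3 and N5 carry no substituent. The reaction as drawn is `CC[O:6][C@@:4]1(COC(C)(C)C)[N:5]=[N:3]1>>CC[O:6][C:4]COC(C)(C)C.[N:5]#[N:3]`.

As drawn, from left to right, this step is a loss of dinitrogen from a diazirine to a carbene.

What does the reactant look like? It is a three-membered ring of C4, N3 and N5. The methylene carbon on C4 is joined to an ether oxygen, and that oxygen bears the tert-butyl group.

Which bonds change? Two bonds break in the same step, C4-N5 and C4-N3. N5-N3 is drawn double in the ring and triple in the product.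

What comes out? There are two products. One is dinitrogen, made of N3 and N5. The other is the carbene, in which C4 has two bonded neighbours, O6 and the methylene carbon, and carries no hydrogen.

A solvent model enters by single points alone, on the geometries optimised in the gas phase; each barrier stands above the reactant at its lowest located minimum; every barrier here is an electronic energy at B3LYP-D3(BJ)/def2-SVP.

For this step a barrier of 25.2 kcal/mol in a conductor-like polarizable continuum model of acetonitrile stands beside one of 25.3 kcal/mol in the SMD (solvation model based on density) continuum model of acetonitrile: the change of model shifts the barrier by +0.1 kcal/mol.

In the class as counted, 105 steps, this change of model moves the barrier by +0.6 kcal/mol in the median; +0.1 kcal/mol to +1.0 kcal/mol covers eight of ten steps; this step belongs to those counted and lies at the lower edge of that span.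

Turning to a further step of this class, the barrier in the SMD model of acetonitrile is estimated as the one in the conductor-like model of acetonitrile plus 0.6 kcal/mol; that estimate has a margin of 0.5 kcal/mol, the span's greatest distance from the median; no error of a continuum model is in that margin, only the spread of the shift; more than half of the median shift is margin here (0.5 kcal/mol of 0.6 kcal/mol): the direction carries to a further step, the size much less so.

On the present step 25.2 kcal/mol plus 0.6 kcal/mol comes out at 25.8 kcal/mol; computed in the SMD model of acetonitrile, the barrier is 25.3 kcal/mol; the gap, 0.5 kcal/mol, lies inside the margin; with nothing added the gap would be 0.1 kcal/mol: on this step the rule does worse than leaving the barrier as it is.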